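In `[CH:3]#[N+:1][NH-:6].CC(C)O[CH:7]=[CH2:4]>>CC(C)O[C@H:7]1[NH:6][N:1]=[CH:3][CH2:4]1` the bonds to be made are C3-C4 and N6-C7, and the bonds to be reduced in order are C4-C7 and C3-N1. As drawn, from left to right, this step is a 1,3-dipolar cycloaddition of a nitrile imine to an alkene.

The nitrile imine `[CH:3]#[N+:1][NH-:6]` is a chain of three heavy atoms, C3, N1 and N6. C3 is a terminal carbon that bears one hydrogen and is joined to N1 by a triple bond. N1, the middle atom, carries the formal positive charge and bears no hydrogen. N6, at the other end of the chain, carries the formal negative charge and bears one hydrogen. The chain has no substituent apart from these two hydrogens.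

The alkene `CC(C)O[CH:7]=[CH2:4]` has C4 and C7 as the two carbons of its double bond. C4 is a methylene end with two hydrogens. C7 bears one hydrogen and the oxygen of an isopropoxy group, the only substituent on the alkene.

The pairing as drawn joins the carbon end of the chain, C3, to the methylene end, C4, and the nitrogen end of the chain, N6, to the oxygen-bearing C7. C4-C7 drops to a single bond, and C3-N1 goes from a triple bond to a double bond.

What is new in the product `CC(C)O[C@H:7]1[NH:6][N:1]=[CH:3][CH2:4]1` is a neutral five-membered ring with two adjacent nitrogens. C4 is now a ring methylene, C3 and N6 each still bear their hydrogen, and C7, with its hydrogen and isopropoxy group, is drawn as a stereocentre of one configuration.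

On geometries from B3LYP-D3(BJ)/def2-SVP throughout: electronic energies in the gas phase, with barriers from the separated molecules. Between B3LYP/def2-SVP and B3LYP-D3(BJ)/def2-SVP this step's barrier moves by -4.4 kcal/mol: from 8.1 kcal/mol to 3.7 kcal/mol. The class's own record, 173 steps computed alike: a median move of -6.6 kcal/mol, eight of ten from -7.9 kcal/mol to -5.7 kcal/mol: this step lies over the upper end of that span. The barrier at B3LYP/def2-SVP with the class's median added came within 1.3 kcal/mol of the barrier at B3LYP-D3(BJ)/def2-SVP in eight of ten or more of these steps: allow for as much on a next step of the class. On this step itself 8.1 kcal/mol with the median added gives 1.5 kcal/mol, 2.2 kcal/mol from the 3.7 kcal/mol at B3LYP-D3(BJ)/def2-SVP: outside that allowance.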